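Start with what is drawn. The nitrone `[CH2:8]=[N+:4]([O-:7])C1CC1` has a cyclopropyl group on N4, which carries the positive charge. O7 carries the negative charge, and C8 is a bare methylene end with hydrogens alone on it. The alkyne `[CH:9]#[C:1]C` has a methyl group on C1 and a single hydrogen on C9.

C8 has to bond to one alkyne carbon and O7 to the other, and there are two ways to pair them. On the substituted carbon at carbon path, C8-C1 forms and O7-C9 forms, giving `C[C:1]1=[CH:9][O:7][N:4](C2CC2)[CH2:8]1`. On the substituted carbon at oxygen path, C8-C9 forms and O7-C1 forms, giving `C[C:1]1=[CH:9][CH2:8][N:4](C2CC2)[O:7]1`. On either path C8-N4 drops to a single bond and C1-C9 drops to a double bond. The two products differ only in where the methyl group ends up on the new ring.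

From these structures the forecaster reasoned that the methyl group would act as a weak donor and would push electron density into the triple bond. The forecaster expected the occupied orbital of the alkyne to be polarised toward C9. It reasoned that C9 would be the better site to meet C8 and that C1 would pair with O7. The forecaster thought that C1 with its methyl group would meet less obstruction at the small oxygen O7 than at C8 next to the cyclopropyl-bearing N4. The forecaster expected that the path with the substituted carbon at oxygen would have the lower barrier. The forecaster reasoned that a lone methyl group could sort the two paths only weakly, and it expected that the gap between the barriers would be modest.

Energies are given in electronic energy at ωB97M-V/def2-TZVP//B3LYP-D3(BJ)/def2-SVP in the gas phase, unless something else is named, and a barrier is counted from the separated molecules. As for the order of the two barriers, the blind forecast that the substituted carbon at oxygen path would have the lower barrier holds: the barrier in electronic energy above the separated molecules at ωB97M-V/def2-TZVP//B3LYP-D3(BJ)/def2-SVP in the gas phase on the substituted carbon at carbon path, 16.9 kcal/mol, is higher than that on the substituted carbon at oxygen path, 14.0 kcal/mol. The blind forecast of 1.5 kcal/mol for the gap by which the substituted carbon at oxygen path would lie below the other, both barriers taken in electronic energy above the separated molecules at ωB97M-V/def2-TZVP//B3LYP-D3(BJ)/def2-SVP in the gas phase, came out 1.4 kcal/mol too small, which counts as a hit.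

Now the transition states themselves. At each one the reacting atoms form a ring of five atoms: C8, N4, O7 and the two alkyne carbons. The bond orders are of Wiberg's kind, in the IAO basis, at B3LYP-D3(BJ)/def2-SVP. With the methyl-bearing carbon facing C8, the optimised structure has C8-C1 at 2.15 Å and O7-C9 at 2.12 Å at the transition state of the substituted carbon at carbon path. At that same point the two forming bonds have made 33% of their change in bond order on average, and the structure comes to a synchronicity of 0.89 at the transition state of the substituted carbon at carbon path. Turning to the other orientation, the calculation has C8-C9 at 2.13 Å and O7-C1 at 2.20 Å at the transition state of the substituted carbon at oxygen path. Here the two forming bonds have made 32% of their change in bond order on average, and the structure comes to a synchronicity of 0.83 at the transition state of the substituted carbon at oxygen path. In terms of position along the reaction, the transition state is early in both paths.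

With both saddle points in hand, the substituted carbon at oxygen path is favoured over the substituted carbon at carbon path, of the paths computed, and the barrier in electronic energy above the separated molecules at ωB97M-V/def2-TZVP//B3LYP-D3(BJ)/def2-SVP in the gas phase of the substituted carbon at oxygen path lies 2.9 kcal/mol below that of the substituted carbon at carbon path.

How do the two saddle points differ? On the progress of the new bonds, the mean share of their change in bond order that the two forming bonds have made at the transition state of the substituted carbon at carbon path, 33%, and that at the transition state of the substituted carbon at oxygen path, 32%, are about the same. On the balance between those bonds, the synchronicity at the transition state of the substituted carbon at oxygen path, 0.83, is smaller than that at the transition state of the substituted carbon at carbon path, 0.89. Moving on to the two ring products, the reaction energy in electronic energy between the separate, relaxed molecules of the two sides at ωB97M-V/def2-TZVP//B3LYP-D3(BJ)/def2-SVP in the gas phase on the substituted carbon at oxygen path, -52.0 kcal/mol, is lower than that on the substituted carbon at carbon path, -48.4 kcal/mol. A second pair of barriers can stand beside the first: the barrier in electronic energy above the separated molecules at B3LYP-D3(BJ)/def2-SVP in the gas phase on the substituted carbon at carbon path, 12.1 kcal/mol, is higher than that on the substituted carbon at oxygen path, 9.3 kcal/mol.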